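Question: for the elimination `CN(C)C(=O)[C@H:1]([CH3:4])[Se@:3](C)=[O:7]>>CN(C)C(=O)[CH:1]=[CH2:4].C[Se:3][OH:7]`, follow the changing bonds along the computed path and state where the transition state lies and how high the barrier is.

The bonds change inside a ring of five atoms: C1, C4, H4, O7 and Se3. In the reactant `CN(C)C(=O)[C@H:1]([CH3:4])[Se@:3](C)=[O:7]` four of the five links of this ring are already there. C1 carries Se3, Se3 carries O7, C1 is joined to the methyl carbon C4, and C4 holds H4. Only the link between H4 and O7 is missing. C1 also bears the dimethylamide group, and Se3 bears a methyl group; neither of these takes part in the ring. In the transition state the amide carbonyl group is s-cis to the forming C4-C1 double bond.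

Reading the products against the reactant fixes what has to happen. H4-O7 forms. H4-C4 breaks. C1-Se3 breaks. C4-C1 rises to a double bond, which gives the alkene `[CH2:4]=[CH:1]C(=O)N(C)C`. Se3-O7 drops to a single bond, and Se3, O7 and H4 leave as one molecule, `C[Se]O`. One bond forms and two break, all in the same step.

Three things are open. How do the lengths and bond orders of the three bonds stand on the way up? Where on the path does the transition state lie? How high is it?

Two conventions come ahead of the numbers. As to the bonds, by bond order is meant the Wiberg bond order in the IAO basis, by charge the IAO charge. As to the energies, unless something else is named, an energy here is an electronic energy at B3LYP-D3(BJ)/def2-SVP in the gas phase, and a barrier is counted from the minimum at the reactant end of the path. On the overall form of the profile, the path has a single stage.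

The place to look on the way up is the hydrogen H4, which stands between its carbon C4 and the oxygen O7, and beside it the selenium on C1. In the calculation, at 49% of the stretch of the path in which the bonds change the electronic energy at B3LYP-D3(BJ)/def2-SVP in the gas phase is 11.9 kcal/mol above the minimum at the reactant end of the path, with H4-O7 at 1.59 Å (bond order 0.17), H4-C4 at 1.15 Å (0.75), C1-Se3 at 2.50 Å (0.52).

Next comes the top of the profile. Where is it? According to the computed path, the transition state lies at 61% of the stretch of the path in which the bonds change. As a measure of its character, judged by how far the bond changes have come, the transition state is central.

How far along is each bond when it passes the midpoint of its own change? For the new bond to oxygen, H4-O7 is half changed at 61% of the stretch of the path in which the bonds change. For the bond from the hydrogen to carbon, H4-C4 is half changed at 62% of that stretch. For the bond from carbon to selenium, C1-Se3 is half changed at 60% of that stretch.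

How high is the top? The path itself has a 14.3 kcal/mol barrier in electronic energy above the minimum at the reactant end of the path at B3LYP-D3(BJ)/def2-SVP in the gas phase. A single-point energy on the same geometries yields a 22.9 kcal/mol barrier in electronic energy above the minimum at the reactant end of the path at ωB97M-V/def2-TZVP//B3LYP-D3(BJ)/def2-SVP in the gas phase.

What remains is the product end. There the things to look at are the distance of H4 from O7, its distance from C4, and the separation of Se3 from C1, now that alkene and selenium fragment are two molecules. The computed path shows that at 99% of the stretch of the path in which the bonds change the electronic energy at B3LYP-D3(BJ)/def2-SVP in the gas phase is 0.9 kcal/mol below the minimum at the reactant end of the path, with H4-O7 at 0.99 Å (bond order 0.79), H4-C4 at 1.89 Å (0.07), C1-Se3 at 2.83 Å (0.09).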